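Student: What happens, bond by bond, when this azide closes up into a new ring?

Tutor: In the step `Brc1ccc(-c2ccc[n:3][c:9]2[N:8]=[N+:7]=[N-:2])cc1>>Brc1ccc(-c2ccc[n:3]3[n:2][n:7][n:8][c:9]23)cc1`, the one bond that has to be made is N3-N2, and no bond has to be broken. The step drawn here, read from left to right, is an azide-tetrazole ring closure. Let us read the left side slowly, atom by atom. N3 is the nitrogen of a six-membered ring, and it carries no substituent. C9 is its neighbour in that ring and bears the chain of three nitrogens N8, N7 and N2. N8 is the nitrogen joined to C9, N7 is the middle one with a formal positive charge, and N2 is the end of the chain with a formal negative charge. The carbon next to C9 on the other side carries a second six-membered ring, and that ring bears a bromine atom.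

Now the right side. N2 is now bonded to N3, and the atoms N3, N2, N7, N8 and C9 form a closed loop. The product holds a five-membered ring fused to the six-membered ring that carried the azide, and the bromine-bearing ring stays as it was. By bond order is meant the Wiberg bond order in the IAO basis. Besides the new bond, the bond order of C9-N8 goes up and that of N7-N2 goes down, in the same step. Those are computed orders: with the rings drawn in Kekulé form, N7-N2 is double on both sides, while N8-N7 and N3-C9 drop to single bonds.

Now the energies: unless something else is named, an energy here is an electronic energy at B3LYP-D3(BJ)/def2-SVP in the gas phase, and a barrier is counted from the minimum at the reactant end of the path. Look at the gap between N3 and N2. In the calculation, 3% into the stretch of the path in which the bonds change, the electronic energy at B3LYP-D3(BJ)/def2-SVP in the gas phase stands at 13.8 kcal/mol above the minimum at the reactant end of the path; N3-N2 is 2.44 Å long (bond order 0.09).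

How high is the pass between the two ends of the path? The calculation finds a 19.4 kcal/mol barrier in electronic energy above the minimum at the reactant end of the path at B3LYP-D3(BJ)/def2-SVP in the gas phase. Right beside it stands a 19.6 kcal/mol barrier in electronic energy above the minimum at the reactant end of the path at ωB97M-V/def2-TZVP//B3LYP-D3(BJ)/def2-SVP in the gas phase.

Where does the transition state lie on the path? The transition state comes at 44% of the stretch of the path in which the bonds change, and judged by how far the bond changes have come, the transition state is early.

How many stages does the path have? The path has a single stage.

At what point has N3-N2 reached the middle of its change? N3-N2 reaches half of its change at 60% of the stretch of the path in which the bonds change.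

Look once more at N3 and N2. 73% into the stretch of the path in which the bonds change, the electronic energy at B3LYP-D3(BJ)/def2-SVP in the gas phase stands at 14.6 kcal/mol above the minimum at the reactant end of the path; N3-N2 is 1.70 Å long (bond order 0.78). The point at 73% of that stretch is not the path's end: its energy stands 16.0 kcal/mol above the minimum at the product end of the path. The calculation gives a -1.4 kcal/mol reaction energy in electronic energy between the minima at the two ends of the path at B3LYP-D3(BJ)/def2-SVP in the gas phase.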